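The forecaster had the drawn structures, the list of bonds that change, the level and the medium. No energy, no distance and no charge from the calculation reached it. A chemist with a scheme on the desk starts from much the same place, and what the drawing cannot show is the shape at the top of the climb or the height of that climb.

The reaction as drawn is `COC(=O)[N:8]=[N+:3]=[N-:4].CC(=O)O[CH:9]=[CH2:6]>>COC(=O)[N:8]1[N:3]=[N:4][CH2:6][C@@H:9]1OC(C)=O`. The step drawn here, read from left to right, is a 1,3-dipolar cycloaddition of an azide to an alkene. Partner A is `COC(=O)[N:8]=[N+:3]=[N-:4]`, which bears N3, N4 and N8, and partner B is `[CH2:6]=[CH:9]OC(C)=O`, which bears C6 and C9.

Here is what the drawing gives. In partner A the ester group is bonded to N8, at one end of a chain of three nitrogens, and N4 is the bare far end of that chain. As drawn, N3 carries a positive formal charge and N4 a negative one. In partner B the acetoxy group is bonded through its oxygen to C9, and C6 is the methylene end of the double bond. Two bonds form, N8-C9 and N4-C6, and they close a five-membered ring made of N8, N3, N4, C6 and C9. N8-N3 drops to a single bond, and C9-C6 drops to a single bond. The product carries no formal charges, and its ring holds three nitrogens and two carbons, with a double bond between N3 and N4.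

The forecaster reasoned that the ester group on N8 would make partner A the electrophilic side. It reasoned that the acetoxy group on C9 would feed lone-pair density into the double bond and make partner B the nucleophile. The forecaster expected that nucleophilic character to be concentrated on C6. C6 should then reach toward N4, the nitrogen expected to accept most strongly. The forecaster argued that N4-C6 should be clearly shorter than N8-C9 at the transition state. It reasoned that the carbon bearing the acetoxy group should be the poorer nucleophile, so that N8-C9 would stay long. The forecaster judged that such a matched pair should have a small orbital gap and that the barrier should reflect that gap. The forecaster reasoned that closing a ring from an alkene and a dipole should release a good deal of energy. It concluded that the transition state should come early, with both forming bonds still long.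

Now to the calculation. The path runs in one stage.

At the methylene end, the optimised structure has N4-C6 at 2.08 Å at the transition state. The forecast of 2.12 Å for N4-C6 came out 0.04 Å too long, which counts as a hit. On the side that carries the ester group and the acetoxy group, the saddle point has N8-C9 at 2.19 Å. The forecast of 2.40 Å for N8-C9 came out 0.21 Å too long. For scale, the finished ring has N8-C9 at 1.45 Å at the product end of the path and N4-C6 at 1.47 Å.

Distances are one view of the saddle point, and the electrons give another. By bond order is meant the Wiberg bond order in the IAO basis, by charge the IAO charge, at B3LYP-D3(BJ)/def2-SVP. The two new bonds stand at an N4-C6 bond order of 0.40 at the transition state and an N8-C9 bond order of 0.29. Inside the old frameworks, the saddle point shows an N8-N3 bond order of 1.32, a C9-C6 bond order of 1.50 and an N3-N4 bond order of 2.16. Measured against the whole path, N8-C9 stands at 30% of its change in bond order, and N4-C6 stands at 40% of its change in bond order. The two forming bonds have made 35% of their change in bond order on average. The blind forecast that the transition state would be early holds: this is an early transition state.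

That leaves the energies. The setting, unless another is named: electronic energy, ωB97M-V/def2-TZVP//B3LYP-D3(BJ)/def2-SVP, the gas phase, with a barrier measured from the separated molecules. For the step from end to end, the calculation gives a reaction energy of -33.5 kcal/mol at ωB97M-V/def2-TZVP//B3LYP-D3(BJ)/def2-SVP in the gas phase, in electronic energy, between the separate, relaxed molecules of the two sides.

The climb can be split into what each molecule pays to reach the saddle point and what the two get back from meeting there. The bill opens with 26.0 kcal/mol of electronic energy to distort partner A into its transition-state shape at B3LYP-D3(BJ)/def2-SVP in the gas phase. It goes on with 11.3 kcal/mol of electronic energy to distort partner B into its transition-state shape at B3LYP-D3(BJ)/def2-SVP in the gas phase. Set against these stands an electronic interaction energy of -23.0 kcal/mol between the two distorted partners at the transition state at B3LYP-D3(BJ)/def2-SVP in the gas phase. The 26.0 kcal/mol of electronic energy to distort partner A, the 11.3 kcal/mol of electronic energy to distort partner B and the electronic interaction energy of -23.0 kcal/mol between them add up to the barrier of 14.3 kcal/mol in electronic energy above the separated molecules at B3LYP-D3(BJ)/def2-SVP in the gas phase.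

A quick look at the surroundings comes next. At B3LYP-D3(BJ)/def2-SVP, in electronic energy, a conductor-like polarizable continuum model of acetonitrile in place of the gas phase raises the barrier, counted from the separated molecules, by 1.6 kcal/mol. At B3LYP-D3(BJ)/def2-SVP, in electronic energy, the SMD (solvation model based on density) continuum model of toluene in place of the gas phase moves the barrier, counted from the separated molecules, by 1.0 kcal/mol: the two values count as about the same.

How high is the climb, then, across the methods? With the saddle point and the minima on both sides kept as optimised at B3LYP-D3(BJ)/def2-SVP, the barrier in electronic energy above the separated molecules in the gas phase comes to 14.3 kcal/mol at B3LYP-D3(BJ)/def2-SVP, 19.4 kcal/mol at B3LYP-D3(BJ)/def2-TZVP, 17.1 kcal/mol at M06-2X/6-31G(d), 14.8 kcal/mol at PBE0-D3(BJ)/def2-SVP and 21.4 kcal/mol at ωB97M-V/def2-TZVP. The blind forecast of 18.0 kcal/mol for the barrier in electronic energy above the separated molecules at ωB97M-V/def2-TZVP//B3LYP-D3(BJ)/def2-SVP in the gas phase came out 3.4 kcal/mol too low.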